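`C[c:1]1[n:6][n:5][cH:8][n:3][n:2]1.COC(=O)[C:9](CO)=[CH2:11]>>COC(=O)[C@@:9]1(CO)[C@:1]2(C)[N:6]=[N:5][C@@H:8]([N:3]=[N:2]2)[CH2:11]1`

`C[c:1]1[n:6][n:5][cH:8][n:3][n:2]1.CC[C:9](C(=O)OC)=[CH2:11]>>CC[C@@:9]1(C(=O)OC)[C@@:1]2(C)[N:6]=[N:5][C@H:8]([N:3]=[N:2]2)[CH2:11]1`

The pair shown is made of two reactions of a single class: each time, from left to right as drawn, a Diels-Alder reaction of an azine with an alkene or allene.

Same in both: the left-hand side holds one ring partner, a six-membered ring of four nitrogens and two carbons, with the ring atoms running C1, N2, N3, C8, N5, N6. C1 carries a methyl group and C8 a hydrogen. Its partner on the left is an alkene with a methyl ester on C9 and a terminal methylene at C11. The right-hand side is a single bicyclic molecule: C1 and C8 are the bridgeheads, linked by three two-atom bridges, N2-N3, N6-N5 and C9-C11.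

New on the right, for both members: C1-C9 forms and C8-C11 forms. C9-C11 drops to a single bond. N2-N3 and N6-N5 each rise to a double bond. C1-N2, C1-N6, N3-C8 and N5-C8 each drop to a single bond. No pair of labelled atoms loses its bond altogether.

The one change: the hydroxymethyl member has a hydroxymethyl group on C9, and the ethyl member has an ethyl group there. On the left, C9 is an alkene carbon bearing that group, the ester and C11. On the right, it is a ring carbon bonded to that group, the ester, C1 and C11. So on both sides the group stands directly on an atom whose bonds change. The group's first carbon is attached to C9, and the hydroxyl oxygen or the terminal methyl carbon stands one bond further off.

A reaction energy is, for both members, the difference between the separate, relaxed molecules of the two sides, left-hand side subtracted from right-hand side; lower means more negative or less positive, and a lower member is named only where the two differ by more than 1.0 kcal/mol; in the solvent model no structure is relaxed again: reactants and products stand as optimised in the gas phase; neither the kind of energy nor the level changes: each number is an electronic reaction energy at B3LYP-D3(BJ)/def2-SVP.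

In the gas phase the hydroxymethyl member shows a reaction energy of -19.9 kcal/mol, the ethyl member one of -18.6 kcal/mol; the two differ by 1.3 kcal/mol, with the hydroxymethyl member the lower.

For the reaction energy in a conductor-like polarizable continuum model of toluene the calculation returns -18.5 kcal/mol for the hydroxymethyl member and -17.9 kcal/mol for the ethyl member, 0.6 kcal/mol from each other: no lower member is named.

The difference, the ethyl member's reaction energy less the hydroxymethyl member's, is what a formal exchange would cost or give: the ethyl member's reaction forwards together with the hydroxymethyl member's backwards.

Between the gas phase and the conductor-like model of toluene the shifts in reaction energy are +1.4 kcal/mol for the hydroxymethyl member, +0.7 kcal/mol for the ethyl member; with its sign, the difference is +1.3 kcal/mol before and +0.6 kcal/mol after the change, 0.7 kcal/mol apart.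

Within the class (319 counted pairs from 277 reactions), the median sizes are 0.9 kcal/mol for the shift of a reaction energy and 0.4 kcal/mol for the change of a difference; in eight pairs out of ten the change stays at 0.7 kcal/mol or less; a lower member is named in the gas phase in 233 pairs; in the conductor-like model of toluene that member stays lower in 217, gives way in none, and the call is too close in 16; this pair is one of the pairs counted for the class.

For one more pair from the class, take the difference in the conductor-like model of toluene to be its value in the gas phase: within 0.7 kcal/mol of that value eight times out of ten; in 217 of the 233 ranked pairs the lower member stays the same; one reaction energy alone shifts by 0.9 kcal/mol in the median, at least double the 0.4 kcal/mol of a difference; the counts compare one setting with the other and give no verdict on the continuum model.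

This pair: a change of 0.7 kcal/mol in the difference, within the 0.7 kcal/mol that covers eight pairs in ten; and a ranking is possible in the gas phase (the hydroxymethyl member lower) but not in the conductor-like model of toluene.

How often such an estimate holds was counted on some computed cases of the class; for further cases it may hold less often.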